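The question is how high the barrier of this ring-forming step is, how long its two forming bonds are at the transition state, and where on the path that transition state stands.

The forecaster could see the structures, the bonds that change, the level and the medium, and it could see no number of the calculation. The step as drawn is `N#CC/[C:2](=[CH:5]\COC[CH:7]=[CH2:3])[CH:6]=[CH2:9]>>N#CC[C:2]1=[CH:6][CH2:9][CH2:3][C@@H:7]2COC[C@H:5]21`. As drawn, from left to right, this step is an intramolecular Diels-Alder reaction.

C5-C2 and C6-C9 are drawn as double bonds, linked through C2-C6, and C7-C3 is the double bond at the end of the allyl ether arm. A cyanomethyl group stands on C2. C5 and C7 are joined through a methylene, an ether oxygen and a second methylene. Two bonds form, C5-C7 and C9-C3. C2-C6 rises to a double bond, while C5-C2, C6-C9 and C7-C3 each drop to a single bond. The product is drawn with a six-membered carbon ring fused to a five-membered ring that holds the ether oxygen.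

The forecaster judged that neither partner was strongly activated. It reasoned that the cyanomethyl group would do little to polarize the diene through its saturated carbon. The forecaster expected the electronic bias to be small. It expected the barrier to be set mainly by the intrinsic cost of the reaction and by the lost freedom of a short tether closing into a five-membered ring. The forecaster reasoned that the tether would pull C5 and C7 together, so C5-C7 should be the shorter of the two forming bonds and C9-C3 should be the longer. The forecaster concluded that with both partners unactivated and the reaction well downhill the transition state should stand central.

For the height of the barrier, energies are given in free energy (low modes after Grimme, 1 atm) at ωB97M-V/def2-TZVP//B3LYP-D3(BJ)/def2-SVP in the gas phase and a barrier is counted from the minimum at the reactant end of the path, unless something else is named. On the geometries optimised at B3LYP-D3(BJ)/def2-SVP, the saddle point's and those of the minima on both sides, the barrier in free energy (low modes after Grimme, 1 atm) above the minimum at the reactant end of the path in the gas phase comes to 21.6 kcal/mol at B3LYP-D3(BJ)/def2-SVP, 22.7 kcal/mol at B3LYP-D3(BJ)/def2-TZVP, 25.3 kcal/mol at M06-2X/def2-TZVP, 26.3 kcal/mol at ωB97X-D/6-311+G(d,p) and 26.0 kcal/mol at ωB97M-V/def2-TZVP. Against that last value, the blind forecast of 28.0 kcal/mol for the barrier in free energy (low modes after Grimme, 1 atm) above the minimum at the reactant end of the path at ωB97M-V/def2-TZVP//B3LYP-D3(BJ)/def2-SVP in the gas phase proved 2.0 kcal/mol too high, which counts as a hit. The whole step comes with a -34.1 kcal/mol reaction energy at ωB97M-V/def2-TZVP//B3LYP-D3(BJ)/def2-SVP in the gas phase, in free energy (low modes after Grimme, 1 atm), between the minima at the two ends of the path.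

This path is the trans one, with a trans ring fusion at the saddle point. The saddle point has a single imaginary frequency of 445i cm-1. The path has a single stage.

The optimised structure has a C5-C7 distance of 2.19 Å at the transition state. The forecast of 2.15 Å for C5-C7 proved 0.04 Å too short, which counts as a hit. The other forming bond stands at a C9-C3 distance of 2.33 Å. The forecast of 2.40 Å for C9-C3 proved 0.07 Å too long, which counts as a hit. By the end of the path the two bonds stand at a C5-C7 distance of 1.53 Å at the product end of the path and a C9-C3 distance of 1.54 Å.

For how far the bonds have come, the bond orders are of Wiberg's kind, in the IAO basis and the charges are IAO charges, at B3LYP-D3(BJ)/def2-SVP. Of the charges, the calculation pairs a charge of -0.14 e on C5 at the reactant end of the path with a charge of -0.12 e on C5 at the transition state. On the tether's other carbon it pairs a charge of -0.14 e on C7 at the reactant end of the path with a charge of -0.14 e on C7 at the transition state. Here the forming bonds show a C5-C7 bond order of 0.34 and a C9-C3 bond order of 0.34. The drawn double bonds answer with a C5-C2 bond order of 1.46, a C6-C9 bond order of 1.55 and a C7-C3 bond order of 1.54. The link between the two diene double bonds shows a C2-C6 bond order of 1.33. C5-C7 makes up 42% of the stretching of the two forming bonds in the imaginary mode, and C9-C3 makes up 58% of the stretching of the two forming bonds in the imaginary mode. On average the two forming bonds stand at 34% of their change in bond order at the transition state, with a synchronicity of 0.99 at the transition state. As for its place on the path, the blind forecast that the transition state would be central does not hold: the transition state is early.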